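I start with what is drawn. One partner is `CC[N+:3](=[CH2:1])[O-:5]`. Its C1 is a methylene end, doubly bonded to N3. N3 carries the ethyl group and a formal positive charge. O5 sits on N3 with a formal negative charge. The other partner is `O=C(C(F)(F)F)[CH:6]=[CH2:9]`. Its C9 is a methylene end as well. C6 is the inner alkene carbon, and it bears the carbonyl group that carries the trifluoromethyl group.

The product is `CC[N:3]1[CH2:1][CH2:9][C@H:6](C(=O)C(F)(F)F)[O:5]1`. I read a ring of five atoms in it: N3, C1, C9, C6, O5. So two bonds form. C1-C9 forms between the two methylene ends. O5-C6 forms between the oxygen and the carbon next to the carbonyl group. C1-N3 drops to a single bond. C9-C6 drops to a single bond. The ethyl group stays on N3, and the trifluoroacetyl group stays on C6.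

At the transition state the reacting atoms form a ring of five atoms, and the shape is exo, with the enone s-cis.

My questions are these. Do C1-C9 and O5-C6 change in step, or one after the other? Where on the path does the transition state lie? How high is the barrier?

I fix the conventions and then walk. For bonding, by bond order is meant the Wiberg bond order in the IAO basis, by charge the IAO charge. For energies, energies are given in electronic energy at B3LYP-D3(BJ)/def2-SVP in the gas phase, unless something else is named, and a barrier is counted from the complex of the two partners.

I begin on the reactant side. I look at the two gaps that must close, carbon to carbon and oxygen to carbon. In the calculation, 25% into the stretch of the path in which the bonds change, the electronic energy at B3LYP-D3(BJ)/def2-SVP in the gas phase stands at 7.9 kcal/mol above the complex of the two partners; C1-C9 is 2.34 Å long (bond order 0.21), O5-C6 is 2.49 Å long (0.11).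

Next I want the top. Where is it? On the computed path, the transition state comes at 42% of the stretch of the path in which the bonds change. How does the molecule look there? I check the same two contacts again: 42% into the stretch of the path in which the bonds change, the electronic energy at B3LYP-D3(BJ)/def2-SVP in the gas phase stands at 10.5 kcal/mol above the complex of the two partners; C1-C9 is 2.02 Å long (bond order 0.48), O5-C6 is 2.38 Å long (0.22).

Now the barrier question. The path itself has a barrier of 10.5 kcal/mol in electronic energy above the complex of the two partners at B3LYP-D3(BJ)/def2-SVP in the gas phase. A second treatment on the same geometry yields a barrier of 14.1 kcal/mol in electronic energy above the complex of the two partners at ωB97M-V/def2-TZVP//B3LYP-D3(BJ)/def2-SVP in the gas phase.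

Now I go past the top, toward the ring. I keep my eye on the oxygen end, and I compare it with the carbon end. On the product side, 77% into the stretch of the path in which the bonds change, the electronic energy at B3LYP-D3(BJ)/def2-SVP in the gas phase stands at 1.3 kcal/mol above the complex of the two partners; C1-C9 is 1.60 Å long (bond order 0.90), O5-C6 is 1.98 Å long (0.54).

One question is left, the sequence of the two new bonds. I want a marker for each bond. For the carbon-carbon contact, C1-C9 is half changed at 43% of the stretch of the path in which the bonds change. For the oxygen contact, O5-C6 is half changed at 70% of that stretch. As for the sequence, along the path O5-C6 lags behind C1-C9.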